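`N#CC[N+:9](=[CH2:10])[CH-:7][C:6]1=[C:3]([CH3:4])CCCC1>>N#CC[N:9]([CH3:10])/[CH:7]=[C:6]1/CCCC[C:3]1=[CH2:4]`

`FC(F)[N+:9](=[CH2:10])[CH-:7][C:6]1=[C:3]([CH3:4])CCCC1>>FC(F)[N:9]([CH3:10])/[CH:7]=[C:6]1/CCCC[C:3]1=[CH2:4]`

Read from left to right, both reactions drawn here are of one class: each is a [1,6] shift of hydrogen from a methyl group, cis to the dipole on the far carbon of the vinyl group, to the methylene end of a vinyl azomethine ylide, giving an N-methyl-1-aminodiene.

The single change between the two structures is the group on N9: the cyanomethyl member carries a cyanomethyl group at that atom, the difluoromethyl member a difluoromethyl group. All other atoms of the two reactants are drawn alike. Each reactant holds a six-membered carbon ring with one ring double bond. In each, the ylide unit runs from the methylene carbon C10, doubly bonded to the positively charged N9, to the negatively charged C7. C7 is attached to the ring carbon C6, and C6 is doubly bonded to C3, which bears the methyl carbon C4. In both members, H4-C4 breaks and H4-C10 forms. C4-C3 rises to a double bond and C6-C7 rises to a double bond, while C3-C6 drops to a single bond and N9-C10 drops to a single bond. The varied group is bonded to N9, the neighbour of C10, the carbon that receives H4; none of the group's own bonds is drawn as changing. Each product is neutral: N9 bears the new methyl group built on C10, the group of its member, and C7, with C7 doubly bonded to C6 and C4 now a methylene carbon doubly bonded to C3.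

Every barrier below is an electronic energy at B3LYP-D3(BJ)/def2-SVP; two barriers that lie 1.0 kcal/mol or less apart count as too close to call; the energies in both media rest on the geometries optimised in the gas phase; the zero of both barriers is the reactant at its lowest located minimum.

In the gas phase the calculation gives 4.4 kcal/mol for the cyanomethyl member and 2.6 kcal/mol for the difluoromethyl member: the two lie 1.8 kcal/mol apart, and the difluoromethyl member has the lower barrier.

In a conductor-like polarizable continuum model of toluene, the cyanomethyl member has a barrier of 4.5 kcal/mol and the difluoromethyl member one of 2.7 kcal/mol; between the two lies a gap of 1.8 kcal/mol, the difluoromethyl member being the lower.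

The barriers move by +0.1 kcal/mol for the cyanomethyl member and by +0.1 kcal/mol for the difluoromethyl member between the gas phase and the conductor-like model of toluene: taken as the difluoromethyl member's barrier less the cyanomethyl member's, the gap is -1.8 kcal/mol before the change and after, the same to the tenth.

Over 58 counted pairs, made of 63 reactions of this class, 0.2 kcal/mol is the median size of a barrier's move and 0.2 kcal/mol that of a gap's; eight of ten gaps move by 0.3 kcal/mol or less; the order that is called in the gas phase, in 32 pairs, stands in the conductor-like model of toluene in 32, is turned round in none and is too close to call in none; this pair is among those counted.

As for a further pair of this class, the gap in the gas phase carries over to the conductor-like model of toluene as it is, within 0.3 kcal/mol in eight cases of ten; a barrier by itself moves by 0.2 kcal/mol in the median, no further than a gap (0.2 kcal/mol); these numbers leave aside how near the continuum model comes to the truth.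

Here the gap moves by 0.0 kcal/mol, which is within the allowance of 0.3 kcal/mol; and the order stands: the lower barrier is the difluoromethyl member's in the gas phase and in the conductor-like model of toluene.

How often such an estimate holds was counted on some computed cases of the class; for further cases it may hold less often.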